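A pyridine ring and a dioxazolone ring carry the reacting atoms in `COC(=O)Cc1cc[c:8](-[c:2]2[n:6][o:5][c:7](=O)[o:4]2)cn1>>COC(=O)Cc1cc[c:8]([N:6]=[C:2]=[O:4])cn1.O=[C:7]=[O:5]`. As drawn, from left to right, this step is a loss of carbon dioxide from a dioxazolone to an isocyanate (the Lossen type). The reactant is a pyridine with two substituents. One is the dioxazolone, a five-membered ring of two carbons, two oxygens and one nitrogen. The other is a methylene group bearing a methyl ester, on the ring carbon next to the pyridine nitrogen. C8 is the pyridine carbon that carries the dioxazolone; it stands para to the carbon with the methylene group, and one ring carbon lies between it and the pyridine nitrogen. Its partner in the dioxazolone is C2, which is joined to N6 by a double bond and to O4 by a single bond. From N6 the ring runs on through O5 and C7 to O4, and C7 also bears a carbonyl oxygen outside the ring. The product side holds two separate molecules. One is the isocyanate, in which the pyridine carbon C8 bears N6, N6 is double-bonded to C2, and C2 is double-bonded to O4. The other is carbon dioxide, built from C7, O5 and the carbonyl oxygen of the reactant. C8-N6 forms. C8-C2, N6-O5 and C7-O4 break. In the drawing, C2-O4 rises to a double bond, and O5-C7 rises to a double bond. The comparison is of electronic energies in the gas phase; by reaction energy is meant the difference between the separate, relaxed molecules of the two sides; the geometries come from B3LYP-D3(BJ)/def2-SVP and stay the same at both levels. From B3LYP-D3(BJ)/def2-SVP to B3LYP-D3(BJ)/def2-TZVP this step's reaction energy goes from -41.5 kcal/mol to -45.3 kcal/mol: the reaction energy shifts by -3.8 kcal/mol. For this class (256 counted steps), the shift has its median at -3.9 kcal/mol; -4.5 kcal/mol to -3.5 kcal/mol holds eight of ten; among those counted, this step lies inside that span. For a further step of this class, the estimate of the reaction energy at B3LYP-D3(BJ)/def2-TZVP is the value at B3LYP-D3(BJ)/def2-SVP less 3.9 kcal/mol, with a margin of 0.6 kcal/mol (how far that span reaches from its median); what the margin covers is the shift's spread among the counted steps, not the error of either level. Worked on this step, -41.5 kcal/mol less 3.9 kcal/mol makes -45.4 kcal/mol, where B3LYP-D3(BJ)/def2-TZVP gives -45.3 kcal/mol, a gap of 0.1 kcal/mol, inside the margin.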